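How high is the barrier of the step `c1ccc([N+:7](=[CH2:2])[O-:6])cc1.Br[C:3]#[CH:8]>>Br[C:3]1=[CH:8][CH2:2][N:7](c2ccccc2)[O:6]1`, how long are the two forming bonds at its transition state, and how far has that transition state come?

The forecaster could see the structures, the bonds that change, the level and the medium; it could see no number of the calculation. The step drawn here, read from left to right, is a 1,3-dipolar cycloaddition of a nitrone to an alkyne. Partner A is `[CH2:2]=[N+:7]([O-:6])c1ccccc1`, which bears C2, O6 and N7, and partner B is `[CH:8]#[C:3]Br`, which bears C3 and C8. Two bonds form, C2-C8 and O6-C3, and they close a ring of five atoms that holds N7 with its phenyl group, while the bromine stays on C3. C2-N7 drops to a single bond, and C3 and C8 are joined by a double bond in the product.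

The forecaster mistakenly reasoned that C2 would be the nucleophilic end of partner A because it should bear the larger frontier coefficient for donation; in a nitrone that end, with the larger coefficient, is the oxygen. It reasoned that the bromine on C3 would polarize the triple bond and that C8 would be the more electrophilic carbon. The forecaster concluded that C2-C8 would be the shorter contact at the transition state. O6-C3 should stay longer because the size of the bromine and the lone pairs on oxygen would keep that contact open. The forecaster judged that an alkyne would be a poor partner for the dipole and that bromine would give only weak activation. The loss of translational and rotational freedom should add a cost in free energy. The forecaster expected these costs to shape the barrier above the complex. The forecaster pictured both bonds as still long and the ring as not yet formed, and it concluded that the transition state would be central.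

Now the calculation, contact by contact. In the optimised structure the saddle point has C2-C8 at 2.27 Å at the transition state. The forecast of 2.18 Å for C2-C8 is 0.09 Å shorter than the calculated value and counts as a hit. The other contact of the closing ring is O6-C3 at 2.20 Å. The forecast of 2.36 Å for O6-C3 is 0.16 Å longer than the calculated value. The forecast that C2-C8 would be the shorter contact does not hold. In the product these contacts are ring bonds, with C2-C8 at 1.51 Å at the product end of the path and O6-C3 at 1.36 Å. The path has a single stage.

The energies come next. The level is B3LYP-D3(BJ)/def2-TZVP//B3LYP-D3(BJ)/def2-SVP in the gas phase, the energies are given in free energy (low modes after Grimme, 1 atm) and a barrier is counted from the complex of the two partners, unless something else is named. Seen from the separated molecules, the computed path has a barrier of 4.7 kcal/mol above the separated molecules, in electronic energy at B3LYP-D3(BJ)/def2-SVP in the gas phase. The 7.1 kcal/mol of electronic energy to distort partner A, the 9.2 kcal/mol of electronic energy to distort partner B and the electronic interaction energy of -11.6 kcal/mol between them add up to the barrier of 4.7 kcal/mol in electronic energy above the separated molecules at B3LYP-D3(BJ)/def2-SVP in the gas phase. The electronic distortion energy of partner A at B3LYP-D3(BJ)/def2-SVP in the gas phase, 7.1 kcal/mol, is smaller than that of partner B, 9.2 kcal/mol. The step as a whole comes with a reaction energy of -42.6 kcal/mol between the minima at the two ends of the path, in free energy (low modes after Grimme, 1 atm) at B3LYP-D3(BJ)/def2-TZVP//B3LYP-D3(BJ)/def2-SVP in the gas phase. The figure that the question asks for is a barrier of 13.0 kcal/mol above the complex of the two partners, in free energy (low modes after Grimme, 1 atm) at B3LYP-D3(BJ)/def2-TZVP//B3LYP-D3(BJ)/def2-SVP in the gas phase. The blind forecast of 21.5 kcal/mol for the barrier in free energy (low modes after Grimme, 1 atm) above the complex of the two partners at B3LYP-D3(BJ)/def2-TZVP//B3LYP-D3(BJ)/def2-SVP in the gas phase lies 8.5 kcal/mol over the calculated value.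

That leaves the look of the transition state. Charges are IAO charges and bond orders are Wiberg bond orders in the IAO basis, at B3LYP-D3(BJ)/def2-SVP. The two forming bonds stand at C2-C8 with a bond order of 0.29 at the transition state and O6-C3 with a bond order of 0.25. The bonds already present in the partners stand at C2-N7 with a bond order of 1.40, C8-C3 with a bond order of 2.53 and N7-O6 with a bond order of 1.24. C2-C8 has made 28% of its change in bond order, and O6-C3 has made 23% of its change in bond order. On average the two forming bonds stand at 26% of their change in bond order. The blind forecast that the transition state would be central does not hold: this is an early transition state.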